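`Fc1ccc([C:3]([CH2:9][O:8][CH:7]=[CH2:6])=[CH2:1])cc1`

What is "the barrier" of this step, when one saddle point can be quoted as several numbers?

Begin with the ring of six atoms in which the bonds change: C1, C3, C9, O8, C7 and C6, which make a boat at the transition state. The reactant is `[CH2:6]=[CH:7][O:8][CH2:9][C:3](=[CH2:1])c1ccc(F)cc1` and the product is `[CH2:9]=[C:3]([CH2:1][CH2:6][CH:7]=[O:8])c1ccc(F)cc1`. C6-C1 forms and O8-C9 breaks. C7-O8 rises to a double bond, and C9-C3 rises to a double bond. C6-C7 drops to a single bond, and C3-C1 drops to a single bond. The fluorine-bearing benzene ring stands on C3.

As drawn, from left to right, this step is a Claisen-type [3,3]-sigmatropic rearrangement of an allyl vinyl or allyl aryl ether, sulfide or amine.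

One saddle point lies between these two structures, and three questions are open. How high is it? How does the number move from one kind of energy to the next? How does it move from one level of theory to another?

We need a convention to begin. Energies are given in electronic energy at ωB97M-V/def2-TZVP//B3LYP-D3(BJ)/def2-SVP in the gas phase, unless something else is named, and a barrier is counted from the reactant at its lowest located minimum. The plain starting figure is a 36.0 kcal/mol barrier in electronic energy above the reactant at its lowest located minimum at ωB97M-V/def2-TZVP//B3LYP-D3(BJ)/def2-SVP in the gas phase.

Now go from one kind of energy to the next, keeping the saddle point the same. Zero-point energy comes in at this stage, and with it the step shows a 34.4 kcal/mol barrier in electronic energy with zero-point energy above the reactant at its lowest located minimum at ωB97M-V/def2-TZVP//B3LYP-D3(BJ)/def2-SVP in the gas phase. For comparison, going from electronic energy to electronic energy with zero-point energy at B3LYP-D3(BJ)/def2-SVP in the gas phase lowers the barrier, counted from the reactant at its lowest located minimum, by 1.6 kcal/mol.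

The next kind brings a 34.1 kcal/mol barrier in enthalpy above the reactant at its lowest located minimum at ωB97M-V/def2-TZVP//B3LYP-D3(BJ)/def2-SVP in the gas phase. The enthalpy of activation is the enthalpy of the saddle point minus that of the reactant. In the same way, going from electronic energy to enthalpy at B3LYP-D3(BJ)/def2-SVP in the gas phase lowers the barrier, counted from the reactant at its lowest located minimum, by 1.9 kcal/mol.

Free energy follows, and here the calculation gives a 35.3 kcal/mol barrier in free energy (harmonic, 1 atm) above the reactant at its lowest located minimum at ωB97M-V/def2-TZVP//B3LYP-D3(BJ)/def2-SVP in the gas phase. Beside it, going from electronic energy to free energy (harmonic, 1 atm) at B3LYP-D3(BJ)/def2-SVP in the gas phase moves the barrier, counted from the reactant at its lowest located minimum, by 0.7 kcal/mol, which counts as about the same. With the low modes handled differently, the step carries a 34.9 kcal/mol barrier in free energy (low modes after Grimme, 1 atm) above the reactant at its lowest located minimum at ωB97M-V/def2-TZVP//B3LYP-D3(BJ)/def2-SVP in the gas phase. The standard state is the remaining choice, and it yields a 35.3 kcal/mol barrier in free energy (harmonic, 1 M) above the reactant at its lowest located minimum at ωB97M-V/def2-TZVP//B3LYP-D3(BJ)/def2-SVP in the gas phase. For the other treatment of the low modes, it yields a 34.9 kcal/mol barrier in free energy (low modes after Grimme, 1 M) above the reactant at its lowest located minimum at ωB97M-V/def2-TZVP//B3LYP-D3(BJ)/def2-SVP in the gas phase.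

Now hold the geometries fixed and change the level. The barrier in electronic energy above the reactant at its lowest located minimum in the gas phase, always with the saddle point and the minima on both sides as optimised at B3LYP-D3(BJ)/def2-SVP, comes to 31.0 kcal/mol at B3LYP-D3(BJ)/def2-SVP, 29.5 kcal/mol at B3LYP-D3(BJ)/6-31G(d), 29.1 kcal/mol at B3LYP-D3(BJ)/def2-TZVP, 33.8 kcal/mol at PBE0-D3(BJ)/def2-SVP and 36.0 kcal/mol at ωB97M-V/def2-TZVP. Each of these can be set against the geometry's own level. Taking the basis sets in turn, going from B3LYP-D3(BJ)/def2-SVP to B3LYP-D3(BJ)/6-31G(d)//B3LYP-D3(BJ)/def2-SVP, in electronic energy in the gas phase, lowers the barrier, counted from the reactant at its lowest located minimum, by 1.5 kcal/mol. Likewise, going from B3LYP-D3(BJ)/def2-SVP to B3LYP-D3(BJ)/def2-TZVP//B3LYP-D3(BJ)/def2-SVP, in electronic energy in the gas phase, lowers the barrier, counted from the reactant at its lowest located minimum, by 1.9 kcal/mol. Turning to the other functional, going from B3LYP-D3(BJ)/def2-SVP to PBE0-D3(BJ)/def2-SVP//B3LYP-D3(BJ)/def2-SVP, in electronic energy in the gas phase, raises the barrier, counted from the reactant at its lowest located minimum, by 2.8 kcal/mol.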